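Start with the bonds that have to be made and broken in `c1ccc([C:8]#[N+:3][CH2-:6])cc1.C[C:9]#[C:7]c1ncco1>>C[C:9]1=[C:7](c2ncco2)[C:8](c2ccccc2)=[N:3][CH2:6]1`: C8-C7 and C6-C9 form, and no bond is drawn as breaking. The step drawn here, read from left to right, is a 1,3-dipolar cycloaddition of a nitrile ylide to an alkyne. What are you looking at on the left? The ylide, `[CH2-:6][N+:3]#[C:8]c1ccccc1`, links three atoms in a row: C8 carries a phenyl group and is triply bonded to N3, which has a formal positive charge, and N3 is singly bonded to C6, a methylene end with a formal negative charge. The other molecule, `C[C:9]#[C:7]c1ncco1`, is an internal alkyne, with C7 triply bonded to C9. What sits on those two carbons? C9 has a methyl group, and C7 has an oxazole ring, attached through the ring carbon that lies between oxygen and nitrogen. Which end meets which? As drawn, C8, the phenyl-bearing end of the ylide, bonds to C7, the oxazole-bearing end of the alkyne, and the methylene end C6 bonds to the methyl-bearing C9. What do you get on the right? The product, `C[C:9]1=[C:7](c2ncco2)[C:8](c2ccccc2)=[N:3][CH2:6]1`, is a neutral five-membered ring of C6, N3, C8, C7 and C9, closed by those two new carbon-carbon single bonds; the ring holds one double bond between C7 and C9 and another between C8 and N3, and C6 is now a ring methylene. Geometries from B3LYP-D3(BJ)/def2-SVP; on them electronic energies in the gas phase, barriers from the complex of the two partners. 11.4 kcal/mol at B3LYP-D3(BJ)/def2-SVP, 12.5 kcal/mol at ωB97M-V/def2-TZVP: this step's barrier moves by +1.1 kcal/mol between the two. For that change the class's median is +1.2 kcal/mol over 42 steps computed alike; eight of ten lie between +0.4 kcal/mol and +1.8 kcal/mol; this step lies inside that span. What carries over to a next step computed alike is the barrier at B3LYP-D3(BJ)/def2-SVP plus the class's median, with an allowance of 0.8 kcal/mol, as an estimate of the barrier at ωB97M-V/def2-TZVP: it held in eight of ten or more of these steps. Left as it stands, this step's 11.4 kcal/mol at B3LYP-D3(BJ)/def2-SVP lies 1.1 kcal/mol from its barrier at ωB97M-V/def2-TZVP; once the median is added the distance is 0.1 kcal/mol (the sum: 12.6 kcal/mol): within the allowance. This step is itself among the 42 steps counted.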